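On seeing `[CH2:7]=[C:8](C#N)[CH:6](N)[NH2:1]` and `N#C[C:8]1([NH2:1])[CH2:7][CH:6]1N` side by side, the forecaster pictured a single event in which the amino nitrogen travels and a small ring closes. The structures themselves say what has to happen. In the reactant, C6 carries two amino groups, one of them N1, and is joined to C8. C8 bears the cyano group and a double bond to the methylene carbon C7. In the product, N1 stands on C8, and C6, C7 and C8 make up a three-membered ring. The labelled reaction is `N#C[C:8](=[CH2:7])[CH:6](N)[NH2:1]>>N#C[C:8]1([NH2:1])[CH2:7][CH:6]1N`. C6-N1 breaks, C8-N1 forms, C6-C7 forms, and C8-C7 drops to a single bond.

What would loosen the leaving bond? The forecaster reasoned that the second amino group on C6 would push electrons toward that carbon and ease the departure of N1. It thought that the lone pair of N1 adding to C8 should push electron density onto C7, which would then be placed to bond to C6. The cyano group was expected to help only in part, since the forecaster judged that it stands on the carbon that receives the nitrogen and that the carbon taking up the charge goes without it.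

How high should the barrier be, and what should the saddle point look like? The forecaster argued that so many changes packed into one transition state, with charge separation and nothing around the molecule to ease it, should cost a great deal of energy. It expected the nitrogen to be caught midway in its transfer, so that the transition state would be central. The new bond from nitrogen to C8 was expected to be still stretched. The forecaster thought that ring closure would trail the migration, so that C6-C7 should be the longer of the two new contacts.

Now the geometry of the optimised saddle point, where the reacting atoms form a ring of four atoms. Its nature as a saddle point is marked by a single imaginary frequency of 572i cm-1. The ring-closing contact comes out as a C6-C7 distance of 2.42 Å at the transition state, set against a C6-C7 distance of 1.51 Å at the product end of the path. The blind forecast of 2.15 Å for C6-C7 at the transition state is 0.27 Å shorter than the calculated value.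

Where is the nitrogen? The structure has a C8-N1 distance of 1.74 Å, while the finished bond shows a C8-N1 distance of 1.43 Å at the product end of the path. For this contact, the blind forecast of 2.05 Å for C8-N1 at the transition state is 0.31 Å longer than the calculated value. On the side that N1 is leaving, C6-N1 at the transition state, 2.12 Å, is longer than C8-N1, 1.74 Å.

How far has each bond come? A word on terms: by bond order is meant the Wiberg bond order in the IAO basis, by charge the IAO charge, at B3LYP-D3(BJ)/def2-SVP. For the leaving bond, C6-N1 has made 70% of its change in bond order at the transition state, and for the new bond to nitrogen, C8-N1 has made 54% of its change in bond order. For the ring closure, C6-C7 has made 11% of its change in bond order. Over all of them, the three forming and breaking bonds have made 45% of their change in bond order on average. On the position of the saddle point, the blind forecast that the transition state would be central holds: the transition state is central.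

Where does the charge go? The methylene carbon carries -0.25 e on C7 at the reactant end of the path and -0.55 e on C7 at the transition state.

What does the climb cost? By convention, energies are given in electronic energy at ωB97M-V/def2-TZVP//B3LYP-D3(BJ)/def2-SVP in the gas phase, unless something else is named, and a barrier is counted from the minimum at the reactant end of the path. The step ends with a reaction energy of 5.5 kcal/mol in electronic energy between the minima at the two ends of the path at ωB97M-V/def2-TZVP//B3LYP-D3(BJ)/def2-SVP in the gas phase. In the calculation the climb is a barrier in electronic energy above the minimum at the reactant end of the path at ωB97M-V/def2-TZVP//B3LYP-D3(BJ)/def2-SVP in the gas phase that comes to 73.2 kcal/mol. Against that number, the blind forecast of 60.0 kcal/mol for the barrier in electronic energy above the minimum at the reactant end of the path at ωB97M-V/def2-TZVP//B3LYP-D3(BJ)/def2-SVP in the gas phase lies 13.2 kcal/mol under the calculated value.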